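Start with what the forecaster could see, and what it could not. It had the two structures, the product, the list of bonds that change, the level and the medium. It had no number from the calculation. Sit in that seat and look at the atoms yourself.

As drawn, from left to right, this step is a 1,3-dipolar cycloaddition of a nitrile oxide to an alkene.

Partner A is `[O-:7][N+:4]#[C:2]C(F)(F)F`, which bears C2, N4 and O7, and partner B is `CC(=O)O[C:1]1=[CH:3]CCC1`, which bears C1 and C3.

What do you find in partner A? It is a short chain. The trifluoromethyl group sits on C2, C2 is triple-bonded to N4, and N4 is bonded to O7, with a formal plus on N4 and a formal minus on O7. And in partner B? You see a five-membered carbon ring with a double bond between C1 and C3. C1 also bears the acetoxy group through its oxygen, and C3 bears one hydrogen.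

Now read the product. C2-C3 forms and O7-C1 forms, so a new ring of five atoms closes through C1, C3, C2, N4 and O7. That ring shares the C1-C3 edge with the old carbon ring, and C3-C1 drops to a single bond. C2 and N4 are drawn with a double bond in the product.

What would someone in that seat make of all this? The forecaster reasoned that the trifluoromethyl group would make partner A strongly electrophilic. It reasoned that the acetoxy group on C1 would make C3 the nucleophilic end of partner B. The forecaster expected C2 to engage C3 first and the oxygen end to lag.

What should that do to the lengths at the transition state? Both contacts should be long, and O7-C1 should be noticeably longer than C2-C3.

And the barrier, counted from the complex of the partners? The forecaster thought the match between the two partners should bring it down. It thought the trisubstituted alkene should push back somewhat.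

Where on the path should the saddle point lie? The forecaster reasoned that forming two new bonds at the cost of pi bonds would release energy. That should place the transition state early, with both forming bonds still long.

Now turn to the calculation. The path runs in one stage, and its saddle point carries a single imaginary frequency of 387i cm-1. What moves in that mode? C2-C3 makes up 70% of the stretching of the two forming bonds in the imaginary mode, and O7-C1 makes up 30% of the stretching of the two forming bonds in the imaginary mode.

How long are the two contacts? The optimised structure has C2-C3 measuring 2.22 Å at the transition state. The forecast of 2.15 Å for C2-C3 is 0.07 Å shorter than the calculated value and counts as a hit. At the oxygen end, the same structure has O7-C1 measuring 2.60 Å. The forecast of 2.50 Å for O7-C1 is 0.10 Å shorter than the calculated value and counts as a hit. Follow the path all the way and you meet C2-C3 measuring 1.50 Å at the product end of the path and O7-C1 measuring 1.44 Å.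

Next comes bonding, and you need a definition: by bond order is meant the Wiberg bond order in the IAO basis, by charge the IAO charge, at B3LYP-D3(BJ)/def2-SVP. With that in hand, the saddle point has a bond order of 0.27 for C2-C3 at the transition state and a bond order of 0.13 for O7-C1. Among the bonds of the two partners you find a bond order of 2.10 for C2-N4, a bond order of 1.57 for C3-C1 and a bond order of 1.44 for O7-N4.

How far along is that? C2-C3 has covered 27% of the way to its product bond order, and O7-C1 has covered 15% of the way to its product bond order. On average the two forming bonds stand at 21% of their change in bond order. The blind forecast that the transition state would be early holds: the saddle point is early.

Has charge crossed between the partners at this point? Partner A has taken up 0.12 e of charge at the transition state, and partner B has given up 0.12 e of charge at the transition state.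

Now to the energies, where what follows is electronic energy at ωB97M-V/def2-TZVP on geometries from B3LYP-D3(BJ)/def2-SVP in the gas phase wherever nothing else is named, with each barrier counted from the complex of the two partners. What does the whole step come to? The calculation has a reaction energy in electronic energy between the minima at the two ends of the path at ωB97M-V/def2-TZVP//B3LYP-D3(BJ)/def2-SVP in the gas phase that comes to -59.4 kcal/mol.

What does it cost to bring the partners into their saddle-point shapes, and what comes back once they interact? The 16.3 kcal/mol of electronic energy to distort partner A, the 4.2 kcal/mol of electronic energy to distort partner B and the electronic interaction energy of -17.9 kcal/mol between them add up to the barrier of 2.6 kcal/mol in electronic energy above the separated molecules at B3LYP-D3(BJ)/def2-SVP in the gas phase.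

Now the climb from the complex, which you can follow through several methods on the same structures. One entry is a barrier in electronic energy above the complex of the two partners at M06-2X/6-311+G(d,p)//B3LYP-D3(BJ)/def2-SVP in the gas phase that comes to 14.6 kcal/mol. Beside it stands a barrier in electronic energy above the complex of the two partners at M06-2X/def2-TZVP//B3LYP-D3(BJ)/def2-SVP in the gas phase that comes to 16.3 kcal/mol. Then comes a barrier in electronic energy above the complex of the two partners at ωB97X-D/def2-SVP//B3LYP-D3(BJ)/def2-SVP in the gas phase that comes to 14.5 kcal/mol. The last entry is a barrier in electronic energy above the complex of the two partners at ωB97M-V/def2-TZVP//B3LYP-D3(BJ)/def2-SVP in the gas phase that comes to 14.6 kcal/mol. The blind forecast of 12.0 kcal/mol for the barrier in electronic energy above the complex of the two partners at ωB97M-V/def2-TZVP//B3LYP-D3(BJ)/def2-SVP in the gas phase lies 2.6 kcal/mol under the calculated value.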